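`Fc1c(F)c(F)c([C:9]2=[CH:3][CH2:7][C:5](=[O:8])[CH2:2]2)c(F)c1F`

Start at the ketone carbon C5: it carries O8 by a double bond and has a methylene group on each side, C2 and C7. C2 is bonded to C9, which bears a pentafluorophenyl group, a benzene ring with fluorine on all five of its free positions. C7 is bonded to C3, which bears one hydrogen and is joined to C9 by the only carbon-carbon double bond outside that benzene ring. Written out with its labels, the step is `Fc1c(F)c(F)c([C:9]2=[CH:3][CH2:7][C:5](=[O:8])[CH2:2]2)c(F)c1F>>[O+:8]#[C-:5].Fc1c(F)c(F)c([C:9]([CH:3]=[CH2:7])=[CH2:2])c(F)c1F`. The step drawn here, read from left to right, is a cheletropic loss of carbon monoxide from a cyclic ketone to a diene.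

The left side is one molecule, `[O:8]=[C:5]1[CH2:7][CH:3]=[C:9](c2c(F)c(F)c(F)c(F)c2F)[CH2:2]1`, a cyclic ketone with a five-membered ring. The right side has two molecules. One is carbon monoxide, `[C-:5]#[O+:8]`, made up of C5 and O8 alone. It is drawn with a triple bond, a formal negative charge on C5 and a formal positive charge on O8. The other is the diene `[CH2:7]=[CH:3][C:9](=[CH2:2])c1c(F)c(F)c(F)c(F)c1F`, an open chain of four carbons in the order C2, C9, C3, C7, with the pentafluorophenyl group on C9.

Two bonds break: C7-C5 and C2-C5. C9-C2 rises to a double bond. C7-C3 rises to a double bond. C3-C9 drops to a single bond. C2 and C7 are now the methylene ends of the diene, each with its two hydrogens.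

All energies are electronic energies in the gas phase; each reaction energy is taken between the separate, relaxed molecules of the two sides; one set of geometries, optimised at B3LYP-D3(BJ)/def2-SVP, serves both levels. From M06-2X/def2-TZVP to ωB97M-V/def2-TZVP this step's reaction energy goes from 24.4 kcal/mol to 25.2 kcal/mol, a shift of +0.8 kcal/mol. Over 454 counted steps of this class, the median shift is +1.8 kcal/mol and eight of ten fall between +1.0 kcal/mol and +2.6 kcal/mol; among those counted, this step lies under that span. For a further step of this class, add 1.8 kcal/mol to its reaction energy at M06-2X/def2-TZVP to estimate the one at ωB97M-V/def2-TZVP, with a margin of 0.8 kcal/mol, that span's farthest reach from its median; such a margin covers the move from one level to the other and says nothing of the error left at the second. On this step: 24.4 kcal/mol plus 1.8 kcal/mol gives 26.2 kcal/mol, where ωB97M-V/def2-TZVP gives 25.2 kcal/mol, 1.0 kcal/mol away, outside the margin.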